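`Br[C:5]#[N+:3][O-:7].O=C1C=C(Br)C(=O)[CH:2]=[CH:6]1`

The ring in which the bonds change has five atoms: C5, N3, O7, C6 and C2. Three of them come from bromonitrile oxide, `[O-:7][N+:3]#[C:5]Br`, a small molecule built as a chain. A bromine stands at one end, on C5; C5 is triple-bonded to N3, which carries a formal plus charge; and O7, at the other end, carries a formal minus charge.

The other two atoms come from the bromoquinone, `O=C1[CH:6]=[CH:2]C(=O)C(Br)=C1`, a six-membered ring with two carbonyl groups facing each other across it and two carbon-carbon double bonds between them. The double bond that reacts joins C2 and C6, and each of these carbons carries one hydrogen. Neither has a bromine. Each is attached to a carbonyl carbon. Going round the ring from C2, that carbonyl carbon leads to the carbon bearing the ring bromine. Going round from C6, the carbonyl carbon leads to a ring carbon bearing a hydrogen. These last two ring carbons make up the second double bond, and it takes no part.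

Here is what happens at the reacting atoms. C5-C2 forms between the bromine-bearing end of the chain and the quinone carbon, and O7-C6 forms between the oxygen end and the other quinone carbon. C5-N3 drops to a double bond and C2-C6 drops to a single bond.

The product, `O=C1C(Br)=CC(=O)[C@H:6]2[O:7][N:3]=[C:5](Br)[C@@H:2]12`, is an isoxazoline fused to the old quinone ring, and the two rings share C2 and C6. Each of those carbons keeps its hydrogen. The bromine of the chain stays on C5, which is now double-bonded to N3, and the ring bromine stays on its carbon in the untouched double bond. Both carbonyl groups stay in place, one beside C2 and one beside C6.

54 reactions that we have computed ourselves make up a card of this reaction's class: each, as drawn, a 1,3-dipolar cycloaddition of a nitrile oxide to an alkene, each with a path that joins its two ends; all of them pair a nitrile oxide with a doubly activated cyclic alkene; the card was counted without this reaction, of which the same holds. At ωB97M-V/def2-TZVP//B3LYP-D3(BJ)/def2-SVP in the gas phase, all energies are electronic; a barrier counts from the separated molecules. On the card the middle eight tenths of the barriers run from 5.1 kcal/mol to 12.6 kcal/mol, around a median of 7.4 kcal/mol: that median is the estimate for this reaction. Tried on its own members, each left out in turn, the median of the others misses the calculated barrier by 2.3 kcal/mol on the mean; 56% of these estimates lie within two kcal/mol. Computed for this reaction itself, the barrier is 7.0 kcal/mol. That lies inside the span of the card's middle eight tenths. The estimate is 0.4 kcal/mol too high; this miss is smaller than the card's mean error, 2.3 kcal/mol. At the saddle point, for C5-C2 eight of ten of the card's reactions have 2.11 Å to 2.24 Å; their median, the estimate, is 2.16 Å, and the calculation gives 2.22 Å, 0.06 Å from it; for O7-C6 eight of ten of the card's reactions have 2.20 Å to 2.38 Å; their median, the estimate, is 2.29 Å, and the calculation gives 2.29 Å, 0.00 Å from it. O7-C6 is the longer of the two forming bonds in the card's estimate and in the calculation alike. Judged by how far the bond changes have come, the transition state is early.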